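The forecaster had only the two drawn structures, the list of bonds that change, and the conditions of the calculation. It had no energy, no distance and no picture of the saddle point. The reactant is `[H]/N=C([N:8]=C)/[CH:7]=[CH:3]\C`, an open chain. N8 carries a methylene group and hangs on the same carbon as C7. C7 is doubly bonded to C3, and C3 bears a methyl group. The product is `[H]/N=C1\[N+:8](=C)[C@H:3](C)[CH-:7]1`, a four-membered ring with a formal positive charge on N8 and a formal negative charge on C7. One new bond, C3-N8, forms, and nothing breaks. C7-C3 drops to a single bond in the drawing.

From those drawings the forecaster reasoned that the lone pair on N8 attacks C3 and that the electron pair of the alkene is pushed onto C7. It reasoned that a small ring with separated charges should lie high above the neutral chain when nothing surrounds it to steady those charges. The forecaster thought that the methyl group on C3 would give no help. It thought that the neighbouring amidine-like carbon could spread some of the negative charge on C7, but it expected the ring to force a poor angle of attack on C3. The forecaster concluded that so costly a product should pull the transition state toward itself, so that the new bond would already be short there. The barrier was expected to be of the size that goes with making such a charged small ring.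

Now to the saddle point itself, which the calculation identifies by a single imaginary frequency of 590i cm-1. The optimised structure there has a C3-N8 distance of 1.84 Å at the transition state, and the closed ring has a C3-N8 distance of 1.50 Å at the product end of the path. On that distance at the saddle point, the blind forecast of 1.80 Å for C3-N8 at the transition state was 0.04 Å too short, which counts as a hit.

The next question is how far the electrons have moved. A word on definitions: the charges are IAO charges and the bond orders are of Wiberg's kind, in the IAO basis, at B3LYP-D3(BJ)/def2-SVP. The new bond shows a bond order of 0.56 for C3-N8 at the transition state, and the old alkene keeps a bond order of 1.26 for C7-C3. On this scale C3-N8 stands at 61% of its change in bond order, and along the path the bonds change in one stage. The charges on the two atoms that join can be read in pairs. C3 carries -0.10 e on C3 at the reactant end of the path and 0.05 e on C3 at the transition state. N8 carries -0.24 e on N8 at the reactant end of the path and -0.12 e on N8 at the transition state. As for where the saddle point lies along the path, the blind forecast that the transition state would be late holds: the saddle point is late.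

What remains is the cost. For the energies, barriers are counted from the minimum at the reactant end of the path; unless something else is named they are given in electronic energy, in the gas phase, at ωB97M-V/def2-TZVP//B3LYP-D3(BJ)/def2-SVP. Ring closure comes with a reaction energy of 43.6 kcal/mol in electronic energy between the minima at the two ends of the path at ωB97M-V/def2-TZVP//B3LYP-D3(BJ)/def2-SVP in the gas phase. Two further methods were tried on the same structures. One yields a 55.3 kcal/mol barrier in electronic energy above the minimum at the reactant end of the path at B3LYP-D3(BJ)/def2-SVP in the gas phase. The other yields a 58.1 kcal/mol barrier in electronic energy above the minimum at the reactant end of the path at M06-2X/def2-TZVP//B3LYP-D3(BJ)/def2-SVP in the gas phase. The reference method puts the climb at a 58.2 kcal/mol barrier in electronic energy above the minimum at the reactant end of the path at ωB97M-V/def2-TZVP//B3LYP-D3(BJ)/def2-SVP in the gas phase. The blind forecast of 45.0 kcal/mol for the barrier in electronic energy above the minimum at the reactant end of the path at ωB97M-V/def2-TZVP//B3LYP-D3(BJ)/def2-SVP in the gas phase was 13.2 kcal/mol too low.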